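The forecaster's first thought on seeing the two structures on our board would be a ring closure of the cycloaddition kind, with a four-carbon chain meeting a carbonyl group. Let us draw what anyone can read off. One molecule is `[CH2:8]=[CH:4][C:9](=[CH2:2])C#N`, a chain of four carbons with a cyano group on the inner carbon C9. The other is `[O:5]=[CH:1]C1CC1`, an aldehyde that carries a cyclopropyl ring. To fix our names: partner A is `[CH2:8]=[CH:4][C:9](=[CH2:2])C#N`, which bears C2, C4, C8 and C9, and partner B is `[O:5]=[CH:1]C1CC1`, which bears C1 and O5. The product `N#C[C:9]1=[CH:4][CH2:8][O:5][C@H:1](C2CC2)[CH2:2]1` is a six-membered ring with one oxygen in it. Two bonds form, C2-C1 and C8-O5. In the drawing C9-C4 rises to a double bond, while C2-C9 drops to a single bond, C4-C8 drops to a single bond and C1-O5 drops to a single bond.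

Now we retell how the forecaster went on from there. The forecaster reasoned that the cyano group pulls electron density out of the chain and should leave it a poorer nucleophile. It thought the aldehyde a weak partner as long as no acid is there to help it. The cyclopropyl group was thought to act as a donor that would make the carbonyl carbon a little less electrophilic still. The forecaster concluded that the two molecules are badly matched, so the barrier should be high for a cycloaddition. On geometry, the forecaster argued that C1 is the electrophilic site and that C2 should carry the larger orbital lobe, so the carbon-carbon bond was expected to be well on its way at the saddle point. The oxygen was thought to be a poor nucleophile whose lone pair would engage only late, so the carbon-oxygen distance was expected to remain long. The forecaster judged that one advanced bond and one lagging bond would place the transition state midway between the two sides.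

We turn to the calculation and begin with geometry. At the saddle point the reacting atoms form a ring of six atoms, in the endo arrangement. For the carbon-carbon contact the optimised structure has C2-C1 at 2.06 Å at the transition state, against C2-C1 at 1.53 Å at the product end of the path. On that distance, the blind forecast of 2.02 Å for C2-C1 at the transition state came out 0.04 Å too short, which counts as a hit. The other contact is the one to oxygen, and here we find C8-O5 at 1.98 Å, to be set beside C8-O5 at 1.40 Å at the product end of the path. The blind forecast of 2.55 Å for C8-O5 at the transition state came out 0.57 Å too long.

Next we ask how far the bonding has come, and for that we need a convention: the bond orders are of Wiberg's kind, in the IAO basis and the charges are IAO charges, at B3LYP-D3(BJ)/def2-SVP. For the two new contacts, the bond order of C8-O5 at the transition state, 0.39, is smaller than that of C2-C1, 0.46. Around the rest of the ring the computed values are a bond order of 1.36 for C9-C4 at the transition state, a bond order of 1.35 for C2-C9 and a bond order of 1.45 for C4-C8, and the carbonyl shows a bond order of 1.42 for C1-O5. As a measure over both new contacts, the two forming bonds have made 43% of their change in bond order on average, and the analysis assigns a synchronicity of 0.92 at the transition state. We also note that along the path the bonds change in one stage. As to where the saddle point lies between the two sides, the blind forecast that the transition state would be central holds: this is a central transition state.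

What about electron flow between the two molecules? In the calculation partner A has given up 0.12 e of charge at the transition state. On the orbital side, the gap from the HOMO of partner B to the LUMO of partner A at B3LYP-D3(BJ)/def2-SVP, 4.9 eV, is smaller than the gap from the HOMO of partner A to the LUMO of partner B at B3LYP-D3(BJ)/def2-SVP, 6.6 eV.

Only now do we need energies, so we write the convention on the board: the level is ωB97M-V/def2-TZVP//B3LYP-D3(BJ)/def2-SVP in the gas phase and the energies are given in electronic energy with zero-point energy, unless something else is named; a barrier is counted from the separated molecules. Where does the cost of reaching the saddle point sit? We split it into its parts: the 27.4 kcal/mol of electronic energy to distort partner A, the 14.7 kcal/mol of electronic energy to distort partner B and the electronic interaction energy of -19.1 kcal/mol between them add up to the barrier of 23.0 kcal/mol in electronic energy above the separated molecules at B3LYP-D3(BJ)/def2-SVP in the gas phase. The surroundings come next, and going from the gas phase to a conductor-like polarizable continuum model of acetonitrile at B3LYP-D3(BJ)/def2-SVP, in electronic energy, raises the barrier, counted from the separated molecules, by 1.2 kcal/mol. For the overall balance the calculation returns a -21.1 kcal/mol reaction energy in electronic energy with zero-point energy between the separate, relaxed molecules of the two sides at ωB97M-V/def2-TZVP//B3LYP-D3(BJ)/def2-SVP in the gas phase. That leaves the height of the climb itself, and for it we obtain a barrier in electronic energy with zero-point energy above the separated molecules at ωB97M-V/def2-TZVP//B3LYP-D3(BJ)/def2-SVP in the gas phase that comes to 30.0 kcal/mol. Set against this value, the blind forecast of 27.0 kcal/mol for the barrier in electronic energy with zero-point energy above the separated molecules at ωB97M-V/def2-TZVP//B3LYP-D3(BJ)/def2-SVP in the gas phase came out 3.0 kcal/mol too low.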